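How high is the barrier of the step `c1(C#N)ccc([C@@H](O)CC[N:5]2CCC(c3ccc(cc3)F)=CC2)cc1.[CH3:7][Br:6]>>N#Cc1ccc([C@@H](O)CC[N@+:5]2([CH3:7])CC=C(c3ccc(F)cc3)CC2)cc1.[Br-:6]`, and how long are N5-C7 and C7-Br6 at the saddle?

The forecaster was given the structures and the bonds that change, and it was given no number of the calculation. In the substrate N5 belongs to a six-membered ring with one double bond, and that ring bears a fluorophenyl group. The third substituent on N5 is a chain of two methylene groups ending at a carbon that bears the hydroxyl group and a cyanophenyl ring. In the bromomethane C7 is bonded to Br6. In the product N5 is bonded to C7 and carries a positive charge, and Br6 is a bromide ion. The step is a halide displacement at carbon by a tertiary amine.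

The forecaster reasoned that N5 would attack C7 from the back and expel bromide. It reasoned that two neutral partners would become a charge-separated pair with only each other to stabilise the separation. The forecaster expected a late transition state with much of the charge developed. The forecaster judged the methyl carbon open to attack and bromide a good leaving group. The forecaster judged the hydroxyl group to be the most relevant feature. That group should turn toward the departing bromine and ease the growing negative charge through a contact of its hydrogen. The forecaster concluded that this help would bring the barrier below what simple amines need. For the lengths, the forecaster expected C7-Br6 to be stretched well beyond its normal length and N5-C7 to remain longer than a normal ammonium bond. The contact with bromine should pull the transition state slightly earlier, so the forecaster judged that extreme late values were out.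

Both geometries and energies were taken from OrbMol v2, which is a neural network potential. Gas-phase electronic energy is meant, measured from the two partners' complex, if nothing else is said.

For the step as drawn, the calculation arrives at a barrier that comes to 25.8 kcal/mol. The blind forecast of 17.0 kcal/mol for the barrier lies 8.8 kcal/mol under the calculated value. The barrier belongs to a single starting conformer.

The geometry comes next. GFN2-xTB provided the Wiberg bond orders and the charges. The two changing bonds come out as N5-C7 with a bond order of 0.36 in the transition structure and C7-Br6 with a bond order of 0.58.

The new bond stands with N5-C7 of length 1.50 Å at the product end, against N5-C7 measuring 1.97 Å at the saddle. The guess of 2.07 Å for N5-C7 is 0.10 Å longer than the calculated value.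

The other changing bond shows C7-Br6 measuring 1.94 Å at the reactant end, against C7-Br6 measuring 2.44 Å at the saddle. The guess of 2.46 Å for C7-Br6 is 0.02 Å longer than the calculated value. The potential approximates ωB97M-V/def2-TZVPD.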